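`C[C:2]([CH:3]=[CH2:6])=[CH2:7].C[N:8]=[O:4]`

Each diene of this series is a butadiene with one group on C2, an inner carbon of the four-carbon chain C6, C3, C2, C7. The partner is the same throughout: `C[N:8]=[O:4]`, a nitroso compound whose N8 bears a methyl group and is doubly bonded to O4. The methyl member shows what all six share: `C[C:2]([CH:3]=[CH2:6])=[CH2:7].C[N:8]=[O:4]>>C[C:2]1=[CH:3][CH2:6][N:8](C)[O:4][CH2:7]1`. C6-N8 forms and C7-O4 forms. C6-C3 drops to a single bond, C2-C7 drops to a single bond, N8-O4 drops to a single bond, and C3-C2 rises to a double bond. The product is a six-membered ring that holds nitrogen and oxygen side by side.

What differs from member to member is the group on C2 alone. C2 takes up no new bond itself. It is the direct neighbour of C7, the methylene end that meets O4, and it stands two bonds away from C6, the methylene end that meets N8. As drawn, the varied group is thus attached next to the carbon-oxygen end of the forming ring. The members fall into groups by the atom that is bonded to C2. In the methyl, trifluoromethyl and cyano members that atom is a carbon: `C=CC(=C)C`, `C=CC(=C)C(F)(F)F` and `C=CC(=C)C#N`. In the fluoro, chloro and bromo members it is a halogen: `C=CC(=C)F`, `C=CC(=C)Cl` and `C=CC(=C)Br`. In every member the reacting atoms form a ring of six atoms at the saddle point.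

How high is the climb to that ring in each member? For the energies, barriers are counted from the separated molecules; unless something else is named they are given in electronic energy, in the gas phase, at ωB97M-V/def2-TZVP//B3LYP-D3(BJ)/def2-SVP. Neighbours in the series are set side by side. According to the calculation, the barrier in electronic energy above the separated molecules at ωB97M-V/def2-TZVP//B3LYP-D3(BJ)/def2-SVP in the gas phase for the methyl member, 14.8 kcal/mol, and that for the fluoro member, 14.1 kcal/mol, are about the same. Among the halogens, the barrier in electronic energy above the separated molecules at ωB97M-V/def2-TZVP//B3LYP-D3(BJ)/def2-SVP in the gas phase for the fluoro member, 14.1 kcal/mol, and that for the chloro member, 13.5 kcal/mol, are about the same. Next to a carbon-bound group, the barrier in electronic energy above the separated molecules at ωB97M-V/def2-TZVP//B3LYP-D3(BJ)/def2-SVP in the gas phase for the chloro member, 13.5 kcal/mol, is higher than that for the trifluoromethyl member, 11.3 kcal/mol. Between the two remaining carbon-bound groups, the barrier in electronic energy above the separated molecules at ωB97M-V/def2-TZVP//B3LYP-D3(BJ)/def2-SVP in the gas phase for the trifluoromethyl member, 11.3 kcal/mol, is lower than that for the cyano member, 13.2 kcal/mol. For the final pair, the barrier in electronic energy above the separated molecules at ωB97M-V/def2-TZVP//B3LYP-D3(BJ)/def2-SVP in the gas phase for the cyano member, 13.2 kcal/mol, and that for the bromo member, 13.3 kcal/mol, are about the same. The spread over the six members is a range of 3.5 kcal/mol between the lowest and the highest value of the barrier in electronic energy above the separated molecules at ωB97M-V/def2-TZVP//B3LYP-D3(BJ)/def2-SVP in the gas phase in the series.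

Which other quantity changes from member to member? The reaction energy comes next, and the computed values stand in rising order of the reaction energy in electronic energy between the separate, relaxed molecules of the two sides at ωB97M-V/def2-TZVP//B3LYP-D3(BJ)/def2-SVP in the gas phase: the trifluoromethyl member, -37.8 kcal/mol; the cyano member, -36.6 kcal/mol, and the bromo member, -36.3 kcal/mol, and the chloro member, -35.9 kcal/mol, and the methyl member, -35.8 kcal/mol, about the same; the fluoro member, -33.7 kcal/mol.

How far along the path does the saddle point lie, and which of the two new bonds has come further there? On the terms, by bond order is meant the Wiberg bond order in the IAO basis, by charge the IAO charge, at B3LYP-D3(BJ)/def2-SVP. In the optimised structures, the transition state is early in all six members. The two ends of the diene are unlike as drawn, one next to the varied group and one remote from it. In the member with the plain alkyl group, at the transition state of the methyl member, C6-N8 is further along than C7-O4. The distances there are 1.92 Å for C6-N8 and 2.61 Å for C7-O4 at the transition state of the methyl member. With three fluorine atoms on that carbon, C6-N8 is further along than C7-O4 at the transition state of the trifluoromethyl member. Its saddle point has 1.93 Å for C6-N8 and 2.59 Å for C7-O4 at the transition state of the trifluoromethyl member. The fluoro member has 1.92 Å for C6-N8 and 2.65 Å for C7-O4 at the transition state of the fluoro member, and the cyano member has 1.94 Å for C6-N8 and 2.56 Å for C7-O4 at the transition state of the cyano member.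

What charge does C7, the neighbour of the varied position, carry at the saddle point? The calculation finds C7 with a charge of -0.33 e at the transition state of the fluoro member and C7 with a charge of -0.24 e at the transition state of the cyano member. Between them stand C7 with a charge of -0.28 e at the transition state of the methyl member and C7 with a charge of -0.26 e at the transition state of the trifluoromethyl member.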